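What catches the eye in `CC(C)C[C:1]#[C:8][CH2:3][O:5][C:9](C)=[CH2:6]>>CC(C)C[C:1]([CH2:6][C:9](C)=[O:5])=[C:8]=[CH2:3]` is a chain of six atoms that runs C6, C9, O5, C3, C8, C1. As drawn, from left to right, this step is a propargyl Claisen-type [3,3]-sigmatropic rearrangement to an allene. At one end of the chain C6 is a terminal methylene carbon, double-bonded to C9, and C9 bears a methyl group and the ether oxygen O5. O5 is joined to the methylene carbon C3, C3 to the alkyne carbon C8, and C8 by a triple bond to C1, which bears the isobutyl group. The drawing fixes what has to change: C6-C1 forms and O5-C3 breaks. In the product C9-O5 is drawn double, so C9 has become the carbonyl carbon of a methyl ketone, C6-C9 is drawn single, and C3-C8 and C8-C1 are the two double bonds of the allene centred on C8.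

The forecaster pictured one cyclic motion through a ring of these six atoms. The forecaster reasoned that the linear alkyne must bend at C8, mistaking this for a move toward an allene geometry, which is also linear at C8, and it expected that bending to add to the height of the barrier. The forecaster judged that the isobutyl group and the methyl group should perturb the step only mildly. It guessed a figure for the barrier from these thoughts. The forecaster reasoned from the shorter and more polar carbon-oxygen bond, and it guessed one distance for O5-C3 and another for C6-C1 at the transition state. The forecaster argued that a strong carbonyl should more than pay for trading an alkyne for an allene. It reasoned that this gain should pull the saddle point toward the reactant. It thought that partly dissociative character should balance that pull, and it concluded that the transition state would be central.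

For the energies of this step, here the level is ωB97M-V/def2-TZVP//B3LYP-D3(BJ)/def2-SVP in the gas phase, energies are told in electronic energy and a barrier is measured from the minimum at the reactant end of the path, save where something else is named. The calculation arrives at a barrier that comes to 29.4 kcal/mol above the minimum at the reactant end of the path, in electronic energy at ωB97M-V/def2-TZVP//B3LYP-D3(BJ)/def2-SVP in the gas phase. The blind forecast of 31.0 kcal/mol for the barrier in electronic energy above the minimum at the reactant end of the path at ωB97M-V/def2-TZVP//B3LYP-D3(BJ)/def2-SVP in the gas phase was 1.6 kcal/mol too high, which counts as a hit. The full step to `C=C=C(CC(C)=O)CC(C)C` carries a reaction energy of -23.2 kcal/mol between the minima at the two ends of the path, in electronic energy at ωB97M-V/def2-TZVP//B3LYP-D3(BJ)/def2-SVP in the gas phase.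

The structure at the top of that barrier has a single imaginary frequency of 532i cm-1. Within that mode, of the stretching of the two forming and breaking bonds in the imaginary mode, C6-C1 makes up 41%. Of the stretching of the two forming and breaking bonds in the imaginary mode, O5-C3 makes up 59%. The ether link of the starting molecule appears as O5-C3 at 1.42 Å at the reactant end of the path. The saddle point then shows O5-C3 at 1.81 Å at the transition state. The forecast of 1.95 Å for O5-C3 was 0.14 Å too long, which counts as a hit. The new link has its end point in C6-C1 at 1.52 Å at the product end of the path. The optimised geometry of the saddle point places C6-C1 at 2.19 Å at the transition state. The forecast of 2.25 Å for C6-C1 was 0.06 Å too long, which counts as a hit.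

To follow the electrons around the ring, note that bond orders are Wiberg bond orders in the IAO basis and charges are IAO charges, at B3LYP-D3(BJ)/def2-SVP. The two bonds being made and broken appear as C6-C1 with a bond order of 0.34 at the transition state and O5-C3 with a bond order of 0.51. Elsewhere in the ring stand C9-O5 with a bond order of 1.33 and C3-C8 with a bond order of 1.38. The remaining ring bonds appear as C6-C9 with a bond order of 1.48 and C8-C1 with a bond order of 2.36. The oxygen atom pairs a charge of -0.35 e on O5 at the reactant end of the path with a charge of -0.41 e on O5 at the transition state. Its bonded neighbour in the ether link pairs a charge of -0.05 e on C3 at the reactant end of the path with a charge of -0.12 e on C3 at the transition state. At the other side of the ring stand a charge of -0.37 e on C6 at the reactant end of the path and a charge of -0.33 e on C6 at the transition state. Its new partner has a charge of -0.03 e on C1 at the reactant end of the path and a charge of 0.00 e on C1 at the transition state.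

Along the path the bonds change in one stage. C6-C1 has covered 34% of the way to its product bond order at the transition state, and O5-C3 has covered 45% of the way to its product bond order. On average the two forming and breaking bonds stand at 40% of their change in bond order. The blind forecast that the transition state would be central does not hold: the saddle point is early.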